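Question: for the reaction `[O-:8][C:9](=O)CNC(c1c(=O)oc2c(c1)cccc2OC)=O.[CH2:4](C=C)[Br:5]>>c1cc2cc(c(oc2c(c1)OC)=O)C(=O)NC[C:9]([O:8][CH2:4]C=C)=O.[Br-:5]`, how large is the barrier, and how long are the two changing bonds at the saddle point?

The forecaster could see the structures, the bonds that change, the level, the medium and what was asked; it could see no number from the calculation. The drawing shows a displacement of halide from an alkyl halide by a carboxylate. In the substrate, O8 is a carboxylate oxygen bonded to C9 and bears the formal negative charge. In the allyl bromide, C4 is the methylene carbon that carries Br5 and the vinyl group. In the product, O8 links C9 to C4 in an allyl ester, and bromide stands apart as an anion. O8-C4 forms and C4-Br5 breaks.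

From the structures, one would expect O8 to attack C4 from the back as bromide leaves. The forecaster reasoned that the neighbouring vinyl group should lower the barrier. It argued that a carboxylate should be only a moderate nucleophile because its charge is shared over two oxygens. The forecaster thought that the nearby amide hydrogen and the coumarin unit should stabilise this charge further. It expected part of that stabilisation to be lost as O8 commits to the new bond. The forecaster judged that reorganising the two partners should cost some free energy. On the geometry, the forecaster reasoned that a downhill step should have a transition state somewhat early to central. It expected C4-Br5 to be stretched at that point and O8-C4 to remain long. The forecaster concluded with one figure for the barrier and one length for each of these two bonds.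

The neural network potential OrbMol v2 gave geometries and energies. For the energies, gas-phase free energy (298 K and 1 atm, low modes treated after Grimme) is meant, counted from the partners' complex, unless said otherwise. The calculation arrives at a barrier that comes to 16.8 kcal/mol. The blind guess of 14.0 kcal/mol for the barrier lay 2.8 kcal/mol too low. The path was followed from one starting conformer.

The next question is the arrangement around C4, where the optimised saddle point has an angle O8-C4-Br5 of 171° at the saddle point. GFN2-xTB supplied charges and Wiberg bond orders. The three bonds at O8 and C4 carry these values: C9-O8 has a bond order of 1.41 for C9-O8 in the transition state, and the two bonds at C4 have a bond order of 0.50 for C4-Br5 and a bond order of 0.28 for O8-C4. Between the partners, the substrate has given up charge at the transition state, and the allyl bromide has taken up charge at the transition state.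

Now the lengths. For the breaking bond, the calculation gives C4-Br5 measuring 1.98 Å at the reactant end and C4-Br5 measuring 2.45 Å in the transition state. The forecast of 2.36 Å for C4-Br5 turned out 0.09 Å too short. The forming bond shows O8-C4 at 1.45 Å at the path's product end and O8-C4 measuring 2.06 Å at the saddle point. The guess of 2.02 Å for O8-C4 was 0.04 Å too short. The potential approximates ωB97M-V with def2-TZVPD.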